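How high is the barrier when an aryl ring turns past the azole ring it is bonded to? The energies and structures rest on OrbMol v2 (a neural network potential). Compound P, `O=C(NC1CCCCC1)c1c[n:8][n:4](-[c:5]2[c:1](Cl)cc(Cl)c[cH:2]2)[c:6]1-[c:3]1ccc(Br)cc1`, is built on a pyrazole ring. N4 holds a dichlorophenyl ring through C5, and a bromophenyl ring and a cyclohexyl amide sit on the ring carbons. Compound Q, `CCCCOC(=O)Cn1n[n:12][c:14](-[c:10]2[c:9]([Cl:13])cc(Cl)c[cH:15]2)[c:11]1-c1ccc(Cl)cc1Cl`, is built on a triazole ring. One ring nitrogen carries a butyl ester on a methylene link, and C14 holds a dichlorophenyl ring through C10. In each the step is the passage of two linked aromatic rings through a common plane. The moving part is alike in its partners, with an azole ring at one end and a dichlorophenyl ring at the other. It differs at the azole end: N4-C5 leaves the pyrazole from a ring nitrogen, whereas C10-C14 leaves the triazole from a ring carbon and joins carbon to carbon. Reading a drawing of this kind starts with the atoms beside the axis.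

Of the four atoms beside the axis of compound P, N8 is bare, C6 bears an aryl ring, C2 bears a hydrogen and C1 bears a chlorine. At the saddle point C6 of compound P faces C2 and N8 faces C1. The twist about N4-C5 of compound P goes from about 70° in the form it leaves to 2° in the transition state and to about 80° in the form it reaches. Where C6 of compound P passes C2, C3···H2 closes to 2.19 Å at the saddle point. Barriers start from the starting form, in gas-phase electronic energy. The path from start to end crosses a barrier of 12.3 kcal/mol for compound P. A single starting conformer stands behind each barrier. The end of compound P lies at 0.2 kcal/mol against the start, which counts as level. The potential approximates ωB97M-V/def2-TZVPD.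

Next to the axis of compound Q, C11 bears an aryl ring, N12 is bare, C9 bears a chlorine and C15 bears a hydrogen. Going through the plane brings C9 of compound Q past N12 and C15 past C11. At the transition state the angle between the two ring planes of compound Q comes to 5°; it is about 85° in the form it leaves and about 60° in the form it reaches. At the transition state, where C9 of compound Q meets N12, Cl13···N12 is down to 2.92 Å. The path here passes through a saddle point 5.3 kcal/mol above the start for compound Q. A single way over the top was found per molecule, and more may exist. The end of compound Q lies 1.7 kcal/mol above the start. Compound Q passes over a barrier 7.0 kcal/mol lower than that of compound P. The side groups part ways as well, with a cyclohexyl amide on the pyrazole in one drawing and a butyl ester chain on the triazole in the other. These are different molecules, so a gap in barrier need not come from the axis alone.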